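We start at the left of the board with a thiazole that carries an acetyl group and a methyl group. A urea joins that thiazole to a piperidine, and a methylene bridge leads from the neighbouring ring carbon to the nitrogen of another piperidine. That outer piperidine bears a fluorobenzyl group, with the fluorine para on the benzene ring. The nitrogen of the central piperidine carries an acyl group whose carbonyl carbon is bonded to an oxane ring. We draw it all out: `CC(=O)c1sc(NC(=O)N[C@@H]2C[CH2:6][N:4]([C:2](=[O:1])[CH:3]3CCOC[CH2:7]3)[CH2:5][C@H]2CN2CCC[C@@H](Cc3ccc(F)cc3)C2)nc1C`.

The step is a rotation about the bond from carbon to nitrogen in a tertiary amide. We label the parts around this bond. C2 holds O1 and C3, and C3 belongs to the oxane ring, with C7 as one of its ring neighbours. N4 sits in the central piperidine between two methylene carbons, C5 and C6. C5 leads straight to the ring carbon with the methylene bridge. C6 leads through another methylene to the ring carbon with the urea. Everything outside these atoms rides along as passenger.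

OrbMol v2 (a neural network potential) provided both energies and geometries. The drawing leaves several matters open, and we write them up as questions. Which piperidine carbon faces O1 at each end? How far does C2-N4 stretch on the way up? Does N4 keep its three bonds in one plane? Does the oxane ring stay put? What does the turn cost, and do the two ends share an energy?

In the starting form C6 stands on the side of O1, and in the final form C5 does. The torsion O1-C2-N4-C6 reads 63° at the top of the barrier, against about 0° in the starting form and about -165° in the final form. The dihedral angle O1-C2-N4-C5 is about 180° in the starting form, -65° at the top of the barrier and about 0° in the final form. We now read the axis itself. C2-N4 is 1.37 Å in the starting form, 1.44 Å at the top of the barrier and 1.37 Å in the final form.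

OrbMol v2 imitates ωB97M-V/def2-TZVPD. We move our chalk to the nitrogen. The total of the bond angles around N4 reads about 340° at the top of the barrier, against 360° in the starting form and 358° in the final form. At the top of the barrier C6 and C5 straddle the carbonyl plane and lean toward O1.

Just one of the two ways over the top was calculated. Our eyes go next to the carbonyl carbon and its bonds. C2-O1 runs from 1.22 Å in the starting form to 1.20 Å at the top of the barrier and to 1.22 Å in the final form. At the top of the barrier C2-C3 stands at 1.51 Å; it is 1.52 Å in the starting form and 1.52 Å in the final form. Now the oxane end. C2-C3 turns as well on the way, and at the top of the barrier the dihedral angle N4-C2-C3-C7 comes to -173°; it is about -80° in the starting form and about 55° in the final form. We turn to the energy column on the board.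

The measure is gas-phase electronic energy, from the first minimum. The path holds a climb of 17.0 kcal/mol to the saddle point and a return barrier of 15.4 kcal/mol.

The path started from one initial conformer. We close the column with the two ends. The end lies 1.6 kcal/mol above the start.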